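One bond has to be made and one has to be broken in `C[C:8](=[CH2:2])[CH2:1][O:6][C:7](C)=[S:3]>>C[C:8]([CH2:2][S:3][C:7](C)=[O:6])=[CH2:1]`. S3-C2 forms. O6-C1 breaks. As drawn, from left to right, this step is a [3,3] rearrangement of an O-allylic thiono compound to the S-allylic thiolo compound, drawn as one step. S3 and O6 stay bonded to C7 on both sides of the drawing, and the three-carbon unit of C1, C8 and C2 moves its attachment from O6 to S3, now joined through C2. C7-O6 rises to a double bond and S3-C7 drops to a single bond. At the other end of the unit, C8-C2 drops to a single bond and C1-C8 rises to a double bond. C7 and C8 each keep their methyl group.

The saddle point and the minima on both sides were optimised at B3LYP-D3(BJ)/def2-SVP, and every other level in this discussion is a single point on those structures. At the saddle point the reacting atoms form a ring of six atoms, in the chair shape. Three questions are open. How high does this saddle point stand above the reactant? What is the energy change from one end of the step to the other? And how far does each number differ from level to level?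

The setting, unless another is named: electronic energy, B3LYP-D3(BJ)/def2-SVP, the gas phase, with a barrier measured from the reactant at its lowest located minimum. For the climb to the saddle point, the calculation gives a barrier that comes to 29.8 kcal/mol in electronic energy above the reactant at its lowest located minimum at B3LYP-D3(BJ)/def2-SVP in the gas phase. For the step from end to end, it finds a -12.4 kcal/mol reaction energy in electronic energy between the reactant and the product, each at its lowest located minimum at B3LYP-D3(BJ)/def2-SVP in the gas phase. These two numbers are the reference for the comparisons that come next.

Take the level that keeps the basis set of the geometry's own level and changes the functional. This level yields a barrier that comes to 33.0 kcal/mol in electronic energy above the reactant at its lowest located minimum at PBE0-D3(BJ)/def2-SVP//B3LYP-D3(BJ)/def2-SVP in the gas phase. Going from B3LYP-D3(BJ)/def2-SVP to PBE0-D3(BJ)/def2-SVP//B3LYP-D3(BJ)/def2-SVP, in electronic energy in the gas phase, raises the barrier, counted from the reactant at its lowest located minimum, by 3.2 kcal/mol. For the step from end to end, the calculation has a -12.5 kcal/mol reaction energy in electronic energy between the reactant and the product, each at its lowest located minimum at PBE0-D3(BJ)/def2-SVP//B3LYP-D3(BJ)/def2-SVP in the gas phase.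

The next level differs in both functional and basis set. Here the saddle point comes out with a barrier that comes to 36.2 kcal/mol in electronic energy above the reactant at its lowest located minimum at M06-2X/6-31G(d)//B3LYP-D3(BJ)/def2-SVP in the gas phase. Going from B3LYP-D3(BJ)/def2-SVP to M06-2X/6-31G(d)//B3LYP-D3(BJ)/def2-SVP, in electronic energy in the gas phase, raises the barrier, counted from the reactant at its lowest located minimum, by 6.4 kcal/mol. The two ends of the step are separated by a -9.5 kcal/mol reaction energy in electronic energy between the reactant and the product, each at its lowest located minimum at M06-2X/6-31G(d)//B3LYP-D3(BJ)/def2-SVP in the gas phase.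

Two levels remain, and they share one functional and differ in basis set. The calculation assigns a barrier that comes to 34.2 kcal/mol in electronic energy above the reactant at its lowest located minimum at ωB97X-D/6-311+G(d,p)//B3LYP-D3(BJ)/def2-SVP in the gas phase, with the two ends of the step separated by a -13.1 kcal/mol reaction energy in electronic energy between the reactant and the product, each at its lowest located minimum at ωB97X-D/6-311+G(d,p)//B3LYP-D3(BJ)/def2-SVP in the gas phase. In terms of the shift, going from B3LYP-D3(BJ)/def2-SVP to ωB97X-D/6-311+G(d,p)//B3LYP-D3(BJ)/def2-SVP, in electronic energy in the gas phase, raises the barrier, counted from the reactant at its lowest located minimum, by 4.4 kcal/mol. On the remaining basis set stands a barrier that comes to 35.2 kcal/mol in electronic energy above the reactant at its lowest located minimum at ωB97X-D/def2-TZVP//B3LYP-D3(BJ)/def2-SVP in the gas phase. The step from end to end then carries a -13.6 kcal/mol reaction energy in electronic energy between the reactant and the product, each at its lowest located minimum at ωB97X-D/def2-TZVP//B3LYP-D3(BJ)/def2-SVP in the gas phase. Finally, going from B3LYP-D3(BJ)/def2-SVP to ωB97X-D/def2-TZVP//B3LYP-D3(BJ)/def2-SVP, in electronic energy in the gas phase, raises the barrier, counted from the reactant at its lowest located minimum, by 5.4 kcal/mol.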